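`C[S@+:9]([CH2:4][CH:1]=[CH2:2])[CH-:5]c1ccc([N+](=O)[O-])cc1`

Question: from the two structures of this step alone, what is each molecule, which bonds are new on the product side, which are gone, and what sits at the reacting atoms?

On the reactant side, S9 bears a formal positive charge and carries a methyl group, the allyl chain through C4, and C5; its neighbour C5 bears a formal negative charge, one hydrogen and a phenyl ring with a nitro group para to C5. The reactant is `C[S@+:9]([CH2:4][CH:1]=[CH2:2])[CH-:5]c1ccc([N+](=O)[O-])cc1`. The product is `C[S:9][C@H:5](c1ccc([N+](=O)[O-])cc1)[CH2:2][CH:1]=[CH2:4]`. As drawn, from left to right, this step is a [2,3]-sigmatropic rearrangement of an allylic sulfonium or ammonium ylide.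

The reactant is a sulfonium ylide, with its two opposite formal charges on the neighbouring atoms S9 and C5, and with its configuration drawn at S9. The reacting atoms run in one open chain from C5 through S9, C4 and C1 to C2. In that chain C4 is a methylene group, C1 carries one hydrogen, and C2 is a terminal methylene group joined to C1 by the drawn double bond. C2-C5 forms and joins the end of the allyl chain to the carbon bearing the aryl ring. C4-S9 breaks. C1-C4 rises to a double bond, and C2-C1 drops to a single bond. The product is a methyl sulfide, and neither S9 nor C5 bears a formal charge in it. Its S9 is bonded to the methyl carbon and to C5. Its C5 carries hydrogen, the aryl ring, S9 and C2, and the configuration is drawn at this carbon. C2 is now a methylene group between C5 and C1, and C4 is the terminal methylene group of a vinyl end.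

By reaction energy is meant the difference between the reactant and the product, each at its lowest located minimum; the energies are electronic, in the gas phase; the two levels differ in how the energy is computed, not in the structures: the geometries are those of B3LYP-D3(BJ)/def2-SVP. At B3LYP-D3(BJ)/def2-SVP this step's reaction energy is -43.8 kcal/mol; at B3LYP-D3(BJ)/def2-TZVP it is -38.8 kcal/mol; that is a shift of +5.0 kcal/mol. Among the 67 steps counted for this class, shifts run from +1.5 kcal/mol to +6.6 kcal/mol in eight cases of ten, with a median of +5.5 kcal/mol; this step is among those counted and lies inside that span. As to a further step of the class, the estimate of the reaction energy at B3LYP-D3(BJ)/def2-TZVP is the value at B3LYP-D3(BJ)/def2-SVP plus 5.5 kcal/mol, allowing 4.0 kcal/mol, that span's farthest reach from its median; what the margin covers is the shift's spread among the counted steps, not the error of either level; 4.0 kcal/mol of margin on a median of 5.5 kcal/mol is more than half: what carries to a further step is the direction of the shift more than its size. Worked on this step, -43.8 kcal/mol plus 5.5 kcal/mol makes -38.3 kcal/mol, against -38.8 kcal/mol at B3LYP-D3(BJ)/def2-TZVP, 0.5 kcal/mol away, inside the margin; taken over unchanged, the value at B3LYP-D3(BJ)/def2-SVP would lie 5.0 kcal/mol from the one at B3LYP-D3(BJ)/def2-TZVP.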